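`CC(=O)[N-:1][N+:2](C)=[CH2:6].N#C[CH:8]=[CH2:9]`

Let us start at the board with the bonds that have to be made. C6-C9 forms, and N1-C8 forms. Nothing on our list breaks outright. C6-N2, drawn double in the starting ylide, drops to a single bond, and C9-C8, the double bond of the alkene, drops to a single bond as well.

Now the two molecules. The three-atom partner is `CC(=O)[N-:1][N+:2](C)=[CH2:6]`. Its N1 carries the formal negative charge and the acetyl group, N2 carries the formal positive charge and a methyl group, and C6 is the methylene end. The two-atom partner is `N#C[CH:8]=[CH2:9]`, where C8 bears the cyano group and C9 is the unsubstituted methylene end. We join the ends and obtain `CC(=O)[N:1]1[N:2](C)[CH2:6][CH2:9][C@@H:8]1C#N`, a five-membered ring made of two nitrogens and three carbons, with the cyano group on the carbon next to the acylated nitrogen. The shape we follow is the exo one.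

What is open? How high is the climb? Where along the path does the transition state lie? And do the two new bonds change together or one after the other?

We need two conventions on the board. For the energies, barriers are counted from the complex of the two partners; unless something else is named they are given in electronic energy, in the gas phase, at B3LYP-D3(BJ)/def2-SVP. For the bonds, by bond order is meant the Wiberg bond order in the IAO basis.

We walk from the reactant end and stop at the top of the energy profile. There we look at the two gaps between the partners, the carbon-carbon one and the nitrogen-carbon one. In the calculation, at 32% of the stretch of the path in which the bonds change the electronic energy at B3LYP-D3(BJ)/def2-SVP in the gas phase is 4.6 kcal/mol above the complex of the two partners, with C6-C9 at 2.18 Å (bond order 0.37), N1-C8 at 2.39 Å (0.22). This is the place of the saddle point, for the transition state comes at 32% of the stretch of the path in which the bonds change. Read as a height, the climb along this path is a 4.6 kcal/mol barrier in electronic energy above the complex of the two partners at B3LYP-D3(BJ)/def2-SVP in the gas phase. Recomputing the energy on the same geometries yields an 8.5 kcal/mol barrier in electronic energy above the complex of the two partners at ωB97M-V/def2-TZVP//B3LYP-D3(BJ)/def2-SVP in the gas phase.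

Next we go on to the product end of the stretch. We keep our eyes on the same two contacts, now as ring bonds, and on the energy beside them. The computed path shows that at 100% of the stretch of the path in which the bonds change the electronic energy at B3LYP-D3(BJ)/def2-SVP in the gas phase is 29.9 kcal/mol below the complex of the two partners, with C6-C9 at 1.55 Å (bond order 0.97), N1-C8 at 1.60 Å (0.88).

That leaves the question of sequence. For each new bond we ask where on the stretch its bond order has come to the midpoint of its change. The carbon-carbon bond comes up on the board: C6-C9 is half changed at 40% of the stretch of the path in which the bonds change. Then the nitrogen-carbon bond: N1-C8 is half changed at 64% of that stretch. As for the sequence, along the path C6-C9 changes before N1-C8.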